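In `[CH2:9]=[N+:7]=[N-:1]` the methylene carbon C9 is joined to the central nitrogen N7, which carries the terminal nitrogen N1. In `CC(C)(C)/[CH:5]=[CH:8]/[N+](=O)[O-]` the alkene carbon C5 bears a tert-butyl group and C8 bears the nitro group, the two groups standing trans across the double bond. C9-C8 forms and N1-C5 forms in the same step. C8-C5 and C9-N7 each drop to a single bond. The product `CC(C)(C)[C@@H]1N=NC[C@H]1[N+](=O)[O-]` is a five-membered ring that keeps a nitrogen-nitrogen double bond.

The forecaster reasoned that the nitro group would make the alkene a good partner for the carbon end of the dipole. It thought that this activation should outweigh the cost of placing the tert-butyl group next to a new ring bond. It expected the reaction energy to be strongly negative, since two pi bonds would be exchanged for two sigma bonds. The forecaster judged that the retained azo unit and the neighbouring tert-butyl and nitro groups would take something away from that release.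

A convention comes before any energy: unless something else is named, an energy here is an electronic energy at ωB97M-V/def2-TZVP on geometries from B3LYP-D3(BJ)/def2-SVP in the gas phase, and a barrier is counted from the separated molecules. For the saddle point, whose reacting atoms form a ring of five atoms, the calculation gives a barrier of 13.1 kcal/mol in electronic energy above the separated molecules at ωB97M-V/def2-TZVP//B3LYP-D3(BJ)/def2-SVP in the gas phase. On the height of this step: the blind forecast of 11.0 kcal/mol for the barrier in electronic energy above the separated molecules at ωB97M-V/def2-TZVP//B3LYP-D3(BJ)/def2-SVP in the gas phase was 2.1 kcal/mol too low. The blind forecast of -36.0 kcal/mol for the reaction energy in electronic energy between the separate, relaxed molecules of the two sides at ωB97M-V/def2-TZVP//B3LYP-D3(BJ)/def2-SVP in the gas phase was 3.9 kcal/mol too high.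

The same saddle point can be quoted in other kinds of energy. With vibrational zero-point terms included, the result is a barrier of 15.1 kcal/mol in electronic energy with zero-point energy above the separated molecules at ωB97M-V/def2-TZVP//B3LYP-D3(BJ)/def2-SVP in the gas phase. Thermal terms then lead to a barrier of 14.2 kcal/mol in enthalpy above the separated molecules at ωB97M-V/def2-TZVP//B3LYP-D3(BJ)/def2-SVP in the gas phase. The free energy of activation is the free energy of the transition state counted from its starting point. Here it comes out as a barrier of 27.2 kcal/mol in free energy (harmonic, 1 atm) above the separated molecules at ωB97M-V/def2-TZVP//B3LYP-D3(BJ)/def2-SVP in the gas phase. Treating the softest vibrations differently yields a barrier of 27.5 kcal/mol in free energy (low modes after Grimme, 1 atm) above the separated molecules at ωB97M-V/def2-TZVP//B3LYP-D3(BJ)/def2-SVP in the gas phase. Changing the standard state as well leaves a barrier of 25.6 kcal/mol in free energy (low modes after Grimme, 1 M) above the separated molecules at ωB97M-V/def2-TZVP//B3LYP-D3(BJ)/def2-SVP in the gas phase.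

The level of theory is the next variable, with the geometries kept fixed: the barrier in electronic energy above the separated molecules in the gas phase, always with the saddle point and the minima on both sides as optimised at B3LYP-D3(BJ)/def2-SVP, comes to 9.5 kcal/mol at B3LYP-D3(BJ)/def2-SVP, 12.4 kcal/mol at ωB97X-D/def2-SVP, 15.6 kcal/mol at ωB97X-D/def2-TZVP and 13.1 kcal/mol at ωB97M-V/def2-TZVP. Against the geometry's own level, going from B3LYP-D3(BJ)/def2-SVP to ωB97X-D/def2-SVP//B3LYP-D3(BJ)/def2-SVP, in electronic energy in the gas phase, raises the barrier, counted from the separated molecules, by 2.8 kcal/mol. With the other basis set, going from B3LYP-D3(BJ)/def2-SVP to ωB97X-D/def2-TZVP//B3LYP-D3(BJ)/def2-SVP, in electronic energy in the gas phase, raises the barrier, counted from the separated molecules, by 6.1 kcal/mol. The medium comes at the end of the list: going from the gas phase to the SMD (solvation model based on density) continuum model of toluene at B3LYP-D3(BJ)/def2-SVP, in electronic energy, moves the barrier, counted from the separated molecules, by 0.3 kcal/mol, which counts as about the same. For the other solvent, going from the gas phase to the SMD (solvation model based on density) continuum model of acetonitrile at B3LYP-D3(BJ)/def2-SVP, in electronic energy, moves the barrier, counted from the separated molecules, by 0.5 kcal/mol, which counts as about the same.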